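Start with the groups in `C/[CH:3]=[CH:8]/[CH:5]=[CH:6]\[C:1](Oc1ccccc1)=[C:7]=O>>C[C@H:3]1[CH:8]=[CH:5][CH:6]=[C:1](Oc2ccccc2)[C:7]1=O`: a phenoxy group sits on C1 and a methyl group on C3. As drawn, from left to right, this step is a six-electron ring closure of a dienylketene to a cyclohexa-2,4-dienone.

The reactant `C/[CH:3]=[CH:8]/[CH:5]=[CH:6]\[C:1](=[C:7]=O)Oc1ccccc1` is an open chain of carbons running C3, C8, C5, C6, C1, C7, with the methyl group hanging off C3 and the oxygen of the ketene on C7. C7 is the ketene carbon: it is doubly bonded to that oxygen and to C1, and it bears no hydrogen. C1 has no hydrogen either: its three partners are C6, C7 and the oxygen of the phenoxy group. C3, C8, C5 and C6 bear one hydrogen each. Double bonds are drawn at C3-C8, C5-C6 and C1-C7, with single bonds at C8-C5 and C6-C1 between them. The C5-C6 double bond is drawn cis, with C8 and C1 on the same side; at C3-C8 the methyl group and C5 are drawn trans.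

The two ends of the chain are C3 and C7. C7-C3 forms, and it is the one bond that forms; nothing breaks. C7-C1 drops to a single bond, C8-C3 drops to a single bond and C6-C5 drops to a single bond, while C1-C6 rises to a double bond and C5-C8 rises to a double bond. What is new in the product `C[C@H:3]1[CH:8]=[CH:5][CH:6]=[C:1](Oc2ccccc2)[C:7]1=O` is the ring of six carbons: C3 now bears the methyl group and one hydrogen and is drawn as a stereocentre, C7 is a ring ketone carbon, and the phenoxy group stays on C1.

The geometries come from B3LYP-D3(BJ)/def2-SVP; the barriers, electronic energies in the gas phase, count from the reactant at its lowest located minimum. From B3LYP-D3(BJ)/def2-SVP to ωB97M-V/def2-TZVP this step's barrier goes from 4.5 kcal/mol to 7.1 kcal/mol: by +2.6 kcal/mol. That move has a median of +2.7 kcal/mol in its class (66 steps computed alike) and runs from +2.2 kcal/mol to +3.2 kcal/mol in eight of ten: this step lies inside that span. A next step of this class computed alike: its barrier at B3LYP-D3(BJ)/def2-SVP plus the class's median, give or take 0.5 kcal/mol, is what to expect at ωB97M-V/def2-TZVP: it held in eight of ten or more of these steps. On this step itself 4.5 kcal/mol with the median added gives 7.2 kcal/mol, 0.1 kcal/mol from the 7.1 kcal/mol at ωB97M-V/def2-TZVP: within that allowance; without the median added the miss is 2.6 kcal/mol; this step is one of the 66 steps counted.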